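Look at the structures as drawn and read off what sits where. Here is the methoxy reaction: `CC(=O)/[CH:7]=[N+:3](/C)[O-:2].CO[C:4]#[CH:9]>>CO[C:4]1=[CH:9][O:2][N:3](C)[C@@H:7]1C(C)=O`. C7 carries a hydrogen and an acetyl group, N3 carries a methyl group, and O2 carries the negative formal charge. On the other partner, C9 is the terminal carbon of the triple bond, and C4 bears the methoxy group. Two bonds form, C7-C4 and O2-C9, and C7-N3 drops to a single bond while C4-C9 drops to a double bond. The product has a five-membered ring. Now make one change: the second partner becomes `[CH:9]#[C:4]CO`, and you have the hydroxymethyl member. The varied group stands directly on C4, an atom of a forming bond.

What would you expect from these structures alone? The forecaster reasoned that the methoxy group would make C9 the nucleophilic end of the triple bond and C4 the electrophilic end. It argued that nucleophilic O2 would have to bond to nucleophilic C9 and electrophilic C7 to electrophilic C4. The forecaster expected this mismatch to largely cancel the benefit of the methoxy group as a donor. The hydroxyl of the hydroxymethyl group stands one carbon away from the triple bond. The forecaster reasoned that this group would leave the alkyne nearly unpolarized. It expected the hydroxyl to turn toward O2 or the acetyl carbonyl and to bind to it at the transition state. The forecaster thought the methoxy group could offer no such contact. It concluded that the hydroxymethyl member should have the lower barrier, and it also guessed a size for the gap.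

Here the level is ωB97M-V/def2-TZVP//B3LYP-D3(BJ)/def2-SVP in the gas phase, energies are told in electronic energy and a barrier is measured from the separated molecules, save where something else is named. The blind forecast that the hydroxymethyl member would have the lower barrier holds: the barrier in electronic energy above the separated molecules at ωB97M-V/def2-TZVP//B3LYP-D3(BJ)/def2-SVP in the gas phase for the hydroxymethyl member, 11.1 kcal/mol, is lower than that for the methoxy member, 13.6 kcal/mol. As for the size of the gap, the blind forecast of 2.0 kcal/mol for the gap by which the hydroxymethyl member would lie below the other, both barriers taken in electronic energy above the separated molecules at ωB97M-V/def2-TZVP//B3LYP-D3(BJ)/def2-SVP in the gas phase, came out 0.5 kcal/mol too small, which counts as a hit.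

How do the two members stand, then? The barrier in electronic energy above the separated molecules at ωB97M-V/def2-TZVP//B3LYP-D3(BJ)/def2-SVP in the gas phase of the hydroxymethyl member lies 2.5 kcal/mol below that of the methoxy member. Before you leave the barriers, note that the barrier in electronic energy above the separated molecules at B3LYP-D3(BJ)/def2-SVP in the gas phase for the methoxy member, 9.9 kcal/mol, is higher than that for the hydroxymethyl member, 7.0 kcal/mol.

Now look at each transition state. Start with C7-C4, the bond at the carbon that carries the group. C7-C4 at the transition state of the methoxy member, 2.17 Å, is shorter than that bond at the transition state of the hydroxymethyl member, 2.23 Å. And O2-C9, at the other end of the ring? O2-C9 at the transition state of the methoxy member, 2.15 Å, is longer than that bond at the transition state of the hydroxymethyl member, 2.04 Å.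

By bond order is meant the Wiberg bond order in the IAO basis, at B3LYP-D3(BJ)/def2-SVP. How far has each forming bond come? At the transition state of the methoxy member, C7-C4 and O2-C9 are about equally far along, and O2-C9 and C7-C4 are about equally far along at the transition state of the hydroxymethyl member. Across the pair, the two members are about the same in the mean share of their change in bond order that the two forming bonds have made and the synchronicity, all at the transition state. On the position along the path, the transition state is early in both members.

Where does the step end? The reaction energy in electronic energy between the separate, relaxed molecules of the two sides at ωB97M-V/def2-TZVP//B3LYP-D3(BJ)/def2-SVP in the gas phase for the methoxy member, -52.9 kcal/mol, and that for the hydroxymethyl member, -52.3 kcal/mol, are about the same.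

Does the O2-C9 distance go along with the barrier here?

In this pair the lower barrier in electronic energy above the separated molecules at ωB97M-V/def2-TZVP//B3LYP-D3(BJ)/def2-SVP in the gas phase goes with the shorter O2-C9 distance at the transition state.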